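`O=[S:2]1(=O)[CH2:8][CH:1]=[C:3](c2c(F)c(F)c(F)c(F)c2F)[CH2:6]1>>O=[S:2]=O.Fc1c(F)c(F)c([C:3]([CH:1]=[CH2:8])=[CH2:6])c(F)c1F`

`O=[S:2]1(=O)[CH2:8][CH:1]=[CH:3][CH2:6]1>>O=[S:2]=O.[CH2:8]=[CH:1][CH:3]=[CH2:6]`

Taken from left to right as drawn, the one reaction is a cheletropic loss of sulfur dioxide from a 3-sulfolene to a diene and so is the other.

Both reactions start from one five-membered ring made of S2, C8, C1, C3 and C6, with two oxygens on S2 and a double bond between C1 and C3. In both, the right-hand side holds two molecules: sulfur dioxide and an open-chain diene. The bond changes are the same in the pentafluorophenyl member and the hydrogen member. The bonds C8-S2 and C6-S2 break, and the ring is gone. S2 stands on the right-hand side with its two oxygens and no bond to carbon. C8-C1 rises to a double bond, C3-C6 rises to a double bond, and C1-C3 drops to a single bond. The carbon chain on the right-hand side runs C8, C1, C3, C6, with a double bond at each end.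

The one group that is changed stands on C3. In the pentafluorophenyl member, C3 carries a pentafluorophenyl group; in the hydrogen member, it carries a hydrogen. On the left-hand side, C3 is a ring atom at one end of the C1-C3 double bond, so the group stands directly on an atom whose bonds change. C3 has no bond to S2: it is next to C6, and C6 holds one of the two bonds that break. On the right-hand side, the group stands on the same atom, now an inner carbon of the diene, bonded to C1 and to the methylene end C6.

Two reaction energies within 1.0 kcal/mol of each other are too close to call; otherwise the more negative one is named as the lower; a reaction energy is, for both members, the difference between the separate, relaxed molecules of the two sides, left-hand side subtracted from right-hand side; the reaction energies compared are electronic ones, from the single level B3LYP-D3(BJ)/def2-SVP; the structures of reactants and products were optimised once, in the gas phase, and both media use them.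

In the gas phase the reaction energy of the pentafluorophenyl member is 8.2 kcal/mol and that of the hydrogen member 6.0 kcal/mol; the hydrogen member's reaction energy is the lower of the two, by 2.2 kcal/mol.

In a conductor-like polarizable continuum model of toluene, 10.0 kcal/mol is computed as the reaction energy of the pentafluorophenyl member, 8.1 kcal/mol as that of the hydrogen member; the difference comes to 1.9 kcal/mol, and the lower value belongs to the hydrogen member.

Run the hydrogen member's reaction forwards and the pentafluorophenyl member's backwards, on paper: the energy of that exchange is the hydrogen member's reaction energy less the pentafluorophenyl member's.

The step from the gas phase to the conductor-like model of toluene changes the reaction energy of the pentafluorophenyl member by +1.8 kcal/mol and that of the hydrogen member by +2.1 kcal/mol; the difference reads -2.2 kcal/mol in the gas phase and -1.9 kcal/mol in the conductor-like model of toluene and so changes by 0.3 kcal/mol.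

For this class the count runs over 365 pairs, which draw on 285 reactions: one reaction energy shifts by 1.7 kcal/mol and a pair's difference by 0.2 kcal/mol (median sizes); in eight pairs out of ten the difference changes by 0.5 kcal/mol at most; of 269 pairs with a lower member in the gas phase, that member is still the lower in the conductor-like model of toluene in 262, the other one in none, and the call is too close in 7; this pair is part of that count.

Given a further pair from this class, carry the difference in the gas phase over unchanged; eight times out of ten the difference in the conductor-like model of toluene lies within 0.5 kcal/mol of that; the ranking is kept in 262 of 269 ranked pairs; the 0.2 kcal/mol of a difference compares with 1.7 kcal/mol for a reaction energy on its own: at least double; the 0.5 kcal/mol reflects how the differences scatter, not how accurate the continuum model is.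

The rule, applied to this pair, misses by 0.3 kcal/mol, within the 0.5 kcal/mol allowed; in the gas phase as in the conductor-like model of toluene, the lower reaction energy belongs to the hydrogen member.

How often such an estimate holds was counted on some computed cases of the class; for further cases it may hold less often.

The gas-phase reaction energies are better taken from ωB97M-V/def2-TZVP, which on the same geometries gives +17.0 kcal/mol for the pentafluorophenyl member and +16.6 kcal/mol for the hydrogen member. By those values the two reaction energies are too close to rank. In toluene, by the same solvent shifts as above, they become +18.8 kcal/mol for the pentafluorophenyl member and +18.7 kcal/mol for the hydrogen member, so there the two reaction energies are too close to rank.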